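Which bonds change when this borane meets this alkyne, and what does the calculation make of the step?

Begin with the step as drawn: `CC(C)(C)[C:5]#[CH:2].C[BH:3]C>>CC(C)(C)/[CH:5]=[CH:2]/[B:3](C)C`. On the left, the alkyne carries a tert-butyl group on C5, and C5 is triple-bonded to C2, a terminal carbon with one hydrogen. Its partner, the borane, has two methyl groups and H3 on B3.

As drawn, from left to right, this step is a hydroboration of an alkyne by a free monomeric borane, boron and hydrogen adding to one side over four centres.

On the right stands a single molecule. Two bonds are new in it, C2-B3 and C5-H3, and the B3-H3 bond is gone: H3 passes from B3 to C5. C2-C5 drops to a double bond. C2 now bears the dimethylboryl group and its hydrogen, while C5 bears the tert-butyl group and the former H3. The double bond is drawn trans, with the dimethylboryl group and the tert-butyl group on opposite sides of it.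

A reaction energy is the difference between the separate, relaxed molecules of the two sides; the geometries come from B3LYP-D3(BJ)/def2-SVP and stay the same at both levels; the energies are electronic, in the gas phase. This step's reaction energy reads -48.5 kcal/mol at M06-2X/def2-TZVP and -50.3 kcal/mol at ωB97M-V/def2-TZVP; the shift is -1.8 kcal/mol. Among the 104 steps counted for this class, the median shift is -1.9 kcal/mol and eight of ten fall between -2.3 kcal/mol and -1.4 kcal/mol; this step is among those counted and lies inside that span. On a further step of the class, its reaction energy at M06-2X/def2-TZVP less 1.9 kcal/mol stands for the one at ωB97M-V/def2-TZVP, allowing 0.5 kcal/mol, as far as that span reaches from the median; the margin is on the shift between the two levels alone, not on how accurate either level is. On this step: -48.5 kcal/mol less 1.9 kcal/mol gives -50.4 kcal/mol, against -50.3 kcal/mol at ωB97M-V/def2-TZVP; the two values lie 0.1 kcal/mol apart, inside the margin.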